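The reactant end of the path holds two molecules, each with its bonds as drawn: `N#CC[N:7]=[N+:5]=[N-:4].CC(C)OC[C:2]#[CH:9]>>CC(C)OC[c:2]1[n:7](CC#N)[n:5][n:4][cH:9]1`

As drawn, from left to right, this step is a 1,3-dipolar cycloaddition of an azide to an alkyne.

Read the left side atom by atom. In the azide, three nitrogens are linked in the chain N7, N5, N4. N7 carries a methylene carbon, and that carbon carries the cyano group. N5 bears the formal positive charge and N4 the formal negative charge. In the alkyne, C2 and C9 share a triple bond. C9 is the terminal carbon and carries one hydrogen. C2 carries a methylene carbon, which leads through an ether oxygen to an isopropyl group.

Now read the right side the same way. N7 is bonded to C2 and N4 to C9, so C2, C9, N4, N5 and N7 close a ring of five atoms. Two bonds form: N7-C2 and N4-C9. The drawing pairs the two substituted atoms, N7 and C2, and the two end atoms, N4 and C9. The cyano-bearing side chain stays on N7, the ether side chain stays on C2, and the hydrogen stays on C9.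

The atoms to watch along the path are these four. Bond orders are Wiberg bond orders in the IAO basis and charges are IAO charges. Unless something else is named, barriers are counted from the complex of the two partners and given in electronic energy, in the gas phase, at B3LYP-D3(BJ)/def2-SVP. What lengths do N7-C2 and N4-C9 have on the way up? 25% into the stretch of the path in which the bonds change, the electronic energy at B3LYP-D3(BJ)/def2-SVP in the gas phase stands at 16.8 kcal/mol above the complex of the two partners; N7-C2 is 2.26 Å long (bond order 0.21), N4-C9 is 2.20 Å long (0.26).

Where in that stretch does the transition state lie? The transition state lies at 29% of the stretch of the path in which the bonds change.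

How high does it stand? The calculation finds a 17.0 kcal/mol barrier in electronic energy above the complex of the two partners at B3LYP-D3(BJ)/def2-SVP in the gas phase, and beside it a 21.2 kcal/mol barrier in electronic energy above the complex of the two partners at ωB97M-V/def2-TZVP//B3LYP-D3(BJ)/def2-SVP in the gas phase.

Is this transition state early or late? Early or late is judged here by the bond orders: on average the two forming bonds have come 21% of their way at the transition state (early under 40%, late over 60%), which makes it early; the place on the way, in per cent of the stretch, is a second measure.

Along the path the bonds change in one stage. Beyond the transition state, the atoms to look at remain the same. What lengths and bond orders do N7-C2 and N4-C9 reach on the far side? 96% into the stretch of the path in which the bonds change, the electronic energy at B3LYP-D3(BJ)/def2-SVP in the gas phase stands at 55.7 kcal/mol below the complex of the two partners; N7-C2 is 1.49 Å long (bond order 1.12), N4-C9 is 1.41 Å long (1.26). The point at 96% of that stretch is not the path's end: its energy stands 13.4 kcal/mol above the minimum at the product end of the path. The calculation gives a reaction energy of -69.1 kcal/mol in electronic energy between the minima at the two ends of the path at B3LYP-D3(BJ)/def2-SVP in the gas phase.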